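All four paths of this case start from the same two structures, the dipole `C[N+:4](=[CH2:6])[N-:7]C(=O)C(F)(F)F` and the alkene `COC(=O)[CH:2]=[CH2:9]`, and they differ in how these two meet. What can you read off the dipole? N4 carries the positive formal charge, a methyl group and a double bond to the methylene carbon C6, while N7 carries the negative formal charge and the trifluoroacetyl group. And the alkene? C2 bears the methoxycarbonyl group and C9 is the methylene end.

The dipole offers C6 and N7 as its ends, the alkene offers C2 and C9, and you can pair them in two ways. In one pairing, drawn as `C[N+:4](=[CH2:6])[N-:7]C(=O)C(F)(F)F.COC(=O)[CH:2]=[CH2:9]>>COC(=O)[C@H:2]1[CH2:6][N:4](C)[N:7](C(=O)C(F)(F)F)[CH2:9]1`, C6-C2 forms and N7-C9 forms. The substituted carbon C2 ends up bonded to carbon. In the other pairing, drawn as `C[N+:4](=[CH2:6])[N-:7]C(=O)C(F)(F)F.COC(=O)[CH:2]=[CH2:9]>>COC(=O)[C@H:2]1[N:7](C(=O)C(F)(F)F)[N:4](C)[CH2:6][CH2:9]1`, C6-C9 forms and N7-C2 forms. Here C2 ends up bonded to nitrogen. In either pairing, C6-N4 drops to a single bond and the double bond of the alkene drops to a single bond. The products, `COC(=O)[C@H]1CN(C)N(C(=O)C(F)(F)F)C1` and `COC(=O)[C@@H]1CCN(C)N1C(=O)C(F)(F)F`, each hold a five-membered ring.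

Each pairing then comes in two shapes, and the two shapes of one pairing end in the same drawn product. In the endo shape the methoxycarbonyl group points to the side of the dipole's middle atom, and in the exo shape it points away from it. That gives you four names: the exo and the endo substituted carbon at carbon paths, and the exo and the endo substituted carbon at nitrogen paths. What is open? How far have the new bonds come at each transition state, and how high is each barrier?

Take the transition states in turn. For the yardstick, bond orders are Wiberg bond orders in the IAO basis, at B3LYP-D3(BJ)/def2-SVP. Start with the exo shape of the pairing that joins C6 to C2. Here C6-C2 has made 30% of its change in bond order at the transition state of the exo substituted carbon at carbon path, and N7-C9 has made 35% of its change in bond order. Which of the two has come further? N7-C9 and C6-C2 are about equally far along at the transition state of the exo substituted carbon at carbon path.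

Now the endo shape of that pairing. The calculation finds that C6-C2 has made 36% of its change in bond order at the transition state of the endo substituted carbon at carbon path, and N7-C9 has made 36% of its change in bond order. And the comparison of the pair? At the transition state of the endo substituted carbon at carbon path, N7-C9 and C6-C2 are about equally far along.

Turn to the other pairing, with C6-C9 and N7-C2 as the bonds to watch, in its exo shape. There C6-C9 has made 43% of its change in bond order at the transition state of the exo substituted carbon at nitrogen path, and N7-C2 has made 22% of its change in bond order. Which bond has come further now? At the transition state of the exo substituted carbon at nitrogen path, N7-C2 is less advanced than C6-C9.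

The endo shape remains. In the optimised structure C6-C9 has made 49% of its change in bond order at the transition state of the endo substituted carbon at nitrogen path, and N7-C2 has made 17% of its change in bond order. And the pair side by side? C6-C9 is further along than N7-C2 at the transition state of the endo substituted carbon at nitrogen path.

What do you get over both bonds at once? For the pairing that joins C6 to C2, the two forming bonds have made 32% of their change in bond order on average at the transition state of the exo substituted carbon at carbon path, and the two forming bonds have made 36% of their change in bond order on average at the transition state of the endo substituted carbon at carbon path. For the pairing that joins C6 to C9, the two forming bonds have made 32% of their change in bond order on average at the transition state of the exo substituted carbon at nitrogen path, and the two forming bonds have made 33% of their change in bond order on average at the transition state of the endo substituted carbon at nitrogen path.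

Now the energies. Unless something else is named, an energy here is an electronic energy at ωB97M-V/def2-TZVP on geometries from B3LYP-D3(BJ)/def2-SVP in the gas phase and a barrier is counted from the separated molecules. How high are the four barriers? In rising order of the barrier in electronic energy above the separated molecules at ωB97M-V/def2-TZVP//B3LYP-D3(BJ)/def2-SVP in the gas phase: the endo substituted carbon at nitrogen path, 5.7 kcal/mol, and the endo substituted carbon at carbon path, 5.9 kcal/mol, about the same; the exo substituted carbon at carbon path, 7.1 kcal/mol, and the exo substituted carbon at nitrogen path, 7.6 kcal/mol, about the same. Look closely at the two endo paths: the barrier in electronic energy above the separated molecules at ωB97M-V/def2-TZVP//B3LYP-D3(BJ)/def2-SVP in the gas phase of the endo substituted carbon at nitrogen path and that of the endo substituted carbon at carbon path lie 0.2 kcal/mol apart, which counts as about the same. Can you pick between those two? The endo substituted carbon at nitrogen path and the endo substituted carbon at carbon path lie too close to name a winner. Set each exo path beside the endo substituted carbon at nitrogen path: the barrier in electronic energy above the separated molecules at ωB97M-V/def2-TZVP//B3LYP-D3(BJ)/def2-SVP in the gas phase of the exo substituted carbon at carbon path lies 1.4 kcal/mol above that of the endo substituted carbon at nitrogen path, and the barrier in electronic energy above the separated molecules at ωB97M-V/def2-TZVP//B3LYP-D3(BJ)/def2-SVP in the gas phase of the exo substituted carbon at nitrogen path lies 1.9 kcal/mol above that of the endo substituted carbon at nitrogen path. The series as a whole spans a range of 1.9 kcal/mol between the lowest and the highest value of the barrier in electronic energy above the separated molecules at ωB97M-V/def2-TZVP//B3LYP-D3(BJ)/def2-SVP in the gas phase in the series.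

What sets the four transition states apart? How evenly do the two new bonds come on in each? In rising order of the synchronicity at the transition state: the endo substituted carbon at nitrogen path, 0.52; the exo substituted carbon at nitrogen path, 0.68; the exo substituted carbon at carbon path, 0.93; the endo substituted carbon at carbon path, 1.00. And where on the path do these transition states stand? The transition state is early in all four paths.

Last, look past the transition states to the two drawn products. What does each path release on the way there? In rising order of the reaction energy in electronic energy between the separate, relaxed molecules of the two sides at ωB97M-V/def2-TZVP//B3LYP-D3(BJ)/def2-SVP in the gas phase: the endo substituted carbon at carbon path, -45.9 kcal/mol, and the exo substituted carbon at carbon path, -45.9 kcal/mol, and the endo substituted carbon at nitrogen path, -45.8 kcal/mol, and the exo substituted carbon at nitrogen path, -45.8 kcal/mol, about the same.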